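Let us start with what is drawn. One partner is `COC(=O)C[C:6](=[O:3])[CH:4]=[C:7]=[O:1]`, the other is `[CH2:2]=[O:9]`. In the molecule with the ester group, C7 is the middle carbon of a cumulated unit, doubly bonded to C4 on one side and to O1 on the other. C4 carries one hydrogen and is joined to C6, the carbon of a ketone whose oxygen is O3. On the other side of C6 sits a methylene group, and behind that a methyl ester, two atoms away from anything that reacts. The other partner has only C2, with two hydrogens, and O9.

The product is `COC(=O)C[C:6]1=[CH:4][C:7](=[O:1])[O:9][CH2:2][O:3]1`. We see a six-membered ring with two ring oxygens and a carbonyl group. To get there, O3-C2 forms and C7-O9 forms. As drawn, C6-C4 rises to a double bond, while O3-C6, C4-C7 and C2-O9 each drop to a single bond.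

What would we say from the structures alone? A forecaster who saw no number reasoned that C7 should be strongly electrophilic and that O9 should be the natural nucleophile toward it. It reasoned that O3 would become nucleophilic enough for C2 only once negative charge had gathered on it. The forecaster concluded that C7-O9 would change before O3-C2, and that the path would run in two stages. The forecaster expected a barrier that a reactive cumulene and the smallest carbonyl compound should pass without trouble. It reasoned that the remote ester chain should not interfere. The forecaster also expected an early transition state.

Now we walk along the path, and we need two conventions on the board. For all that comes, energies are given in electronic energy at B3LYP-D3(BJ)/def2-SVP in the gas phase, unless something else is named, and a barrier is counted from the complex of the two partners. And by bond order is meant the Wiberg bond order in the IAO basis, by charge the IAO charge.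

We look at the top of the profile, with our eyes on the two oxygen-carbon contacts: 35% into the stretch of the path in which the bonds change, the electronic energy at B3LYP-D3(BJ)/def2-SVP in the gas phase stands at 4.7 kcal/mol above the complex of the two partners; O3-C2 is 2.16 Å long (bond order 0.19), C7-O9 is 2.12 Å long (0.19). On the location of the saddle point, the blind forecast that the transition state would be early holds: judged by how far the bond changes have come, the transition state is early.

The height of that top is a barrier in electronic energy above the complex of the two partners at B3LYP-D3(BJ)/def2-SVP in the gas phase that comes to 4.7 kcal/mol. A single-point energy on the same geometries gives a barrier in electronic energy above the complex of the two partners at ωB97M-V/def2-TZVP//B3LYP-D3(BJ)/def2-SVP in the gas phase that comes to 8.3 kcal/mol. Set against the path's own value, the blind forecast of 13.0 kcal/mol for the barrier in electronic energy above the complex of the two partners at B3LYP-D3(BJ)/def2-SVP in the gas phase was 8.3 kcal/mol too high.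

Next we go on toward the product end and ask how the same two contacts stand there. In the calculation, 77% into the stretch of the path in which the bonds change, the electronic energy at B3LYP-D3(BJ)/def2-SVP in the gas phase stands at 7.6 kcal/mol below the complex of the two partners; O3-C2 is 1.73 Å long (bond order 0.64), C7-O9 is 1.62 Å long (0.67).

That leaves two questions about how the two new bonds share the path. The blind forecast that the path would run in two stages does not hold: along the path the bonds change in one stage. As for the sequence of the two, the forecast that C7-O9 would change before O3-C2 along the path stays open: the calculation does not settle it.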